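Look at the reactant with me, `C=[C:6](C)/[C:5](CC)=[CH:7]\[O:4]C`, and start where the forecaster started. The forecaster thought at once of a four-centre fragmentation. What do the drawn structures demand? C6-O4 forms, C5-C6 breaks and C7-O4 breaks. The products are `C=[C:6](C)[O:4]C` and `CC[C:5]#[CH:7]`. The reacting atoms O4, C7, C5 and C6 make a ring of four atoms at the transition state.

How did the reasoning go from there? The forecaster reasoned that a ring this small would be costly to build. It reasoned that two strong bonds between unsaturated centres would have to be given up. It thought that the electron count should make such a four-centre exchange unfavourable. From these points the forecaster expected a very high barrier. Some relief was expected from the oxygen lone pairs, through which O4 could begin to bond to C6 while still attached to C7. The forecaster judged that the fragmentation would cost energy, since a carbon-carbon single bond and the conjugation of the diene would be lost against only a second pi bond of the alkyne. From that cost the forecaster inferred a late transition state. It pictured C5-C6 markedly stretched there, and it expected the new C6-O4 contact to be long as well, with oxygen bridging C7 and C6.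

Now you can turn to the calculation.

The saddle point and the energies are the RGD1 data set's: electronic energies at B3LYP-D3/TZVP in the gas phase, each side as the set optimised it, each molecule on its own. The set assigned the saddle point to this reaction with a trained classifier and reports no path followed from it at a DFT level. Bond orders (Wiberg, IAO basis) and IAO charges are ours, at B3LYP-D3(BJ)/def2-SVP on the set's geometries.

Where does the oxygen sit at the saddle point? The optimised structure has C6-O4 measuring 1.60 Å at the transition state. On this new bond, the forecast of 1.90 Å for C6-O4 was 0.30 Å too long. And the carbon-carbon bond that has to go? In the same structure you find C5-C6 measuring 1.69 Å. The forecast of 2.00 Å for C5-C6 was 0.31 Å too long. The third side of the ring is the old link of the oxygen, with C7-O4 measuring 1.92 Å.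

How far has each bond come in terms of bond order? For the bond that forms, C6-O4 stands at 65% of its change in bond order. For the two that break, C5-C6 stands at 31% of its change in bond order, and C7-O4 stands at 59% of its change in bond order. Set the two against each other: the bond order of C7-O4 at the transition state, 0.42, is smaller than that of C5-C6, 0.69. The fourth side of the ring shows a bond order of 2.10 for C5-C7 at the transition state. Averaging helps you place the saddle point: on average the three forming and breaking bonds stand at 52% of their change in bond order. As to the position, the blind forecast that the transition state would be late does not hold: the transition state is central.

What about the energies? The fragmentation comes with a reaction energy that comes to 36.0 kcal/mol. For the way back, the two products face a reverse barrier above the separate products that comes to 63.2 kcal/mol. And how high is the climb in the forward direction? The calculation finds a barrier above the reactant that comes to 99.2 kcal/mol. Concerning that height, the blind forecast of 100.0 kcal/mol for the barrier was 0.8 kcal/mol too high, which counts as a hit.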